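`FC(F)(F)[C:6]([CH:4]=[C:5]=[O:8])=[O:2].FC(F)(F)[C:9]#[CH:1]`

Two bonds have to be made, O2-C1 and C5-C9, and none has to be broken, in the reaction `FC(F)(F)[C:6]([CH:4]=[C:5]=[O:8])=[O:2].FC(F)(F)[C:9]#[CH:1]>>FC(F)(F)[c:6]1[cH:4][c:5](=[O:8])[c:9](C(F)(F)F)[cH:1][o:2]1`. As drawn, from left to right, this step is a [4+2] cycloaddition of an alpha-oxoketene with an alkyne to a 4H-pyran-4-one. The left-hand molecule, `[O:8]=[C:5]=[CH:4][C:6](=[O:2])C(F)(F)F`, is a ketene: C5 is double-bonded to both O8 and C4. C4 carries one hydrogen and links the ketene unit to C6, a ketone carbon that holds O2 as its carbonyl oxygen and bears a trifluoromethyl group. The other reactant, `[CH:1]#[C:9]C(F)(F)F`, is a terminal alkyne: C1 carries one hydrogen, and C9, at the other end of the triple bond, bears another trifluoromethyl group. The new O2-C1 bond ties the carbonyl oxygen to the hydrogen-bearing alkyne carbon. The new C5-C9 bond ties the ketene carbon to the alkyne carbon with the trifluoromethyl group. The product, `[O:8]=[c:5]1[cH:4][c:6](C(F)(F)F)[o:2][cH:1][c:9]1C(F)(F)F`, contains one six-membered ring. Its ring atoms run O2, C6, C4, C5, C9, C1, with O2 as the sole heteroatom. O2-C6 drops to a single bond, C4-C5 drops to a single bond, and C6-C4 rises to a double bond. The triple bond C1-C9 becomes a double bond. C5 is now a ring ketone carbon bearing O8, flanked by C4 and C9. Only the level of the energy changes: the geometries are those of B3LYP-D3(BJ)/def2-SVP; all energies are electronic energies in the gas phase; by reaction energy is meant the difference between the separate, relaxed molecules of the two sides. The reaction energy of this step is -66.5 kcal/mol at B3LYP-D3(BJ)/def2-SVP, -57.3 kcal/mol at B3LYP-D3(BJ)/def2-TZVP: a shift of +9.2 kcal/mol. For this class (277 counted steps), the median shift is +7.7 kcal/mol and eight of ten fall between +7.0 kcal/mol and +8.8 kcal/mol; among those counted, this step lies over that span. As to a further step of the class, the reaction energy at B3LYP-D3(BJ)/def2-TZVP is estimated as the one at B3LYP-D3(BJ)/def2-SVP plus 7.7 kcal/mol, with a margin of 1.1 kcal/mol, as far as that span reaches from the median; the margin tells how well the one level can stand in for the other in this class, not how accurate either is. This step by the rule: -66.5 kcal/mol plus 7.7 kcal/mol comes to -58.8 kcal/mol, against -57.3 kcal/mol at B3LYP-D3(BJ)/def2-TZVP; the difference, 1.5 kcal/mol, is outside the margin.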